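Start with the frontier orbitals, and with names for the two molecules: partner A is `[CH:1]#[C:3]CC[Si](C)(C)C`, which bears C1 and C3, and partner B is `Cl[B:9](Cl)[Cl:8]`, which bears Cl8 and B9. The levels of the alkyne come out as the HOMO of partner A at -7.2 eV at B3LYP-D3(BJ)/def2-SVP and the LUMO of partner A at 0.9 eV at B3LYP-D3(BJ)/def2-SVP. Opposite them stand the HOMO of partner B at -8.6 eV at B3LYP-D3(BJ)/def2-SVP and the LUMO of partner B at -1.5 eV at B3LYP-D3(BJ)/def2-SVP.

What do these two molecules make? The step as drawn is `C[Si](C)(C)CC[C:3]#[CH:1].Cl[B:9](Cl)[Cl:8]>>C[Si](C)(C)CC/[C:3](=[CH:1]/[Cl:8])[B:9](Cl)Cl`. As drawn, from left to right, this step is a haloboration of an alkyne, boron and the halogen adding to one side over four centres.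

Read the drawing atom by atom. Two bonds form, C3-B9 and C1-Cl8, and one breaks, B9-Cl8. The chlorine Cl8 moves from B9 to C1, and B9 keeps its other two chlorine atoms. C3 and C1 are joined by a triple bond on the left and by a double bond on the right. C3 carries a two-carbon chain that ends in the trimethylsilyl group, and C1 carries a hydrogen.

That leaves plain questions for the calculation, and one note on its bookkeeping: charges are IAO charges and bond orders are Wiberg bond orders in the IAO basis, at B3LYP-D3(BJ)/def2-SVP. What do the three bonds look like at the saddle point, and how far has each come? Which partner gives electrons? What does it cost to bend each partner into shape? How high is the climb, and where does the step end?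

The optimised saddle point, with a single imaginary frequency of 243i cm-1, has 1.68 Å for C3-B9 and 2.39 Å for C1-Cl8 and 1.94 Å for B9-Cl8 at the transition state. The breaking bond started at B9-Cl8 at 1.75 Å at the reactant end of the path. The two new bonds end up at C3-B9 at 1.55 Å at the product end of the path and C1-Cl8 at 1.73 Å.

Now the progress of each bond. In the calculation, C3-B9 stands at 65% of its change in bond order at the transition state, C1-Cl8 stands at 28% of its change in bond order and B9-Cl8 stands at 35% of its change in bond order. At the transition state, C3-B9 is further along than C1-Cl8, and C3-B9 is further along than B9-Cl8 at the transition state. Along the path C1-Cl8 and B9-Cl8 change together.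

Where between the two ends does this structure lie? The three forming and breaking bonds have made 43% of their change in bond order on average at the transition state, and the saddle point is central. The path runs in one stage.

Which way do the electrons go? The gap from the HOMO of partner B to the LUMO of partner A at B3LYP-D3(BJ)/def2-SVP, 9.4 eV, is larger than the gap from the HOMO of partner A to the LUMO of partner B at B3LYP-D3(BJ)/def2-SVP, 5.7 eV. Partner A has given up 0.31 e of charge at the transition state, and partner B has taken up 0.31 e of charge at the transition state. C1 goes from a charge of -0.25 e on C1 at the reactant end of the path to a charge of 0.01 e on C1 at the transition state. Cl8 goes from a charge of -0.04 e on Cl8 at the reactant end of the path to a charge of -0.14 e on Cl8 at the transition state.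

Next comes the energy, and its terms need stating: here the level is ωB97M-V/def2-TZVP//B3LYP-D3(BJ)/def2-SVP in the gas phase, energies are told in electronic energy and a barrier is measured from the separated molecules, save where something else is named. What does the bending cost? The electronic distortion energy of partner B at B3LYP-D3(BJ)/def2-SVP in the gas phase, 30.1 kcal/mol, is larger than that of partner A, 17.3 kcal/mol. Against that cost stands an electronic interaction energy of -36.1 kcal/mol between the two distorted partners at the transition state at B3LYP-D3(BJ)/def2-SVP in the gas phase.

For the height of the climb, the calculation arrives at a barrier of 16.5 kcal/mol above the separated molecules, in electronic energy at ωB97M-V/def2-TZVP//B3LYP-D3(BJ)/def2-SVP in the gas phase. The step closes with a -16.4 kcal/mol reaction energy between the separate, relaxed molecules of the two sides, in electronic energy at ωB97M-V/def2-TZVP//B3LYP-D3(BJ)/def2-SVP in the gas phase.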